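Let us start with what is drawn on the board, the 3,5-difluorophenyl member: `C[C:9]1(C)[CH:5]=[CH:4][CH:7]=[C:3](c2cc(F)cc(F)c2)[S:6]1>>C[C:9](C)=[CH:5]/[CH:4]=[CH:7]\[C:3](c1cc(F)cc(F)c1)=[S:6]`. In the ring, S6 sits between C3 and C9. C9 carries two methyl groups, and C3 carries the 3,5-difluorophenyl group. The other member is `CCO[C:3]1=[CH:7][CH:4]=[CH:5][C:9](C)(C)[S:6]1`, with an ethoxy group on C3 and everything else unchanged. In both drawings S6-C9 breaks, S6-C3, C4-C7 and C5-C9 rise to double bonds, C3-C7 and C4-C5 drop to single bonds, and the ring opens to a chain. The group we have changed stands on C3, directly bonded to S6, one atom away from the breaking bond.

What would one expect from these structures alone? The forecaster reasoned that the lone pairs of the ethoxy group would push density through C3 into the developing thiocarbonyl. That push should stabilise the transition state and the product alike. The forecaster expected the 3,5-difluorophenyl group to draw density away from C3 and S6. It reasoned that the aryl ring would also give up part of its conjugation with the ring diene on the way to the transition state. The forecaster concluded that the ethoxy member would have the lower barrier, and it guessed a figure for the gap.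

Unless something else is named, an energy here is an electronic energy at ωB97M-V/def2-TZVP on geometries from B3LYP-D3(BJ)/def2-SVP in the gas phase, and a barrier is counted from the reactant at its lowest located minimum. On the order of the two members, the blind forecast that the ethoxy member would have the lower barrier holds: the barrier in electronic energy above the reactant at its lowest located minimum at ωB97M-V/def2-TZVP//B3LYP-D3(BJ)/def2-SVP in the gas phase for the 3,5-difluorophenyl member, 32.9 kcal/mol, is higher than that for the ethoxy member, 25.4 kcal/mol. The blind forecast of 2.5 kcal/mol for the gap by which the ethoxy member would lie below the other, both barriers taken in electronic energy above the reactant at its lowest located minimum at ωB97M-V/def2-TZVP//B3LYP-D3(BJ)/def2-SVP in the gas phase, came out 5.0 kcal/mol too small. Set side by side, the barrier in electronic energy above the reactant at its lowest located minimum at ωB97M-V/def2-TZVP//B3LYP-D3(BJ)/def2-SVP in the gas phase of the 3,5-difluorophenyl member lies 7.5 kcal/mol above that of the ethoxy member.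

Now we look at each transition state, and the breaking bond S6-C9 is the one to ask about. S6-C9 at the transition state of the 3,5-difluorophenyl member, 2.64 Å, is longer than that bond at the transition state of the ethoxy member, 2.46 Å. Before we place these saddle points on their paths, we need one convention: the bond orders are of Wiberg's kind, in the IAO basis, at B3LYP-D3(BJ)/def2-SVP. In the calculation, the transition state is late in both members.

Where does each step end? At the product end, the reaction energy in electronic energy between the separate, relaxed molecules of the two sides at ωB97M-V/def2-TZVP//B3LYP-D3(BJ)/def2-SVP in the gas phase for the ethoxy member, 5.5 kcal/mol, is lower than that for the 3,5-difluorophenyl member, 20.6 kcal/mol. Beside the barriers we began with stands a second pair, where the barrier in electronic energy above the reactant at its lowest located minimum at B3LYP-D3(BJ)/def2-SVP in the gas phase for the 3,5-difluorophenyl member, 25.3 kcal/mol, is higher than that for the ethoxy member, 16.4 kcal/mol.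

And the distance at the transition state: does it go along with the barrier in this pair?

In this pair the lower barrier in electronic energy above the reactant at its lowest located minimum at ωB97M-V/def2-TZVP//B3LYP-D3(BJ)/def2-SVP in the gas phase goes with the shorter S6-C9 distance at the transition state.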